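`COc1cc[nH:1][c:3](=[O:7])n1.[OH2:9]`

H1-N1 and O9-H9 have to break, and H1-O9 and O7-H9 have to form, in `COc1cc[nH:1][c:3](=[O:7])n1.[OH2:9]>>COc1cc[n:1][c:3]([OH:7])n1.[OH2:9]`. The step drawn here, read from left to right, is a tautomerisation by a 1,3-proton shift over one relay molecule. Partner A is `COc1cc[nH:1][c:3](=[O:7])n1`, which bears N1, C3, O7 and H1, and partner B is `[OH2:9]`, which bears H9 and O9. In partner A, a six-membered ring holds N1 and C3 as direct neighbours. H1 sits on N1, O7 sits on C3 as a carbonyl oxygen, and C3 is also bonded to the second ring nitrogen, whose other neighbour carries the methoxy group. Partner B holds O9 with two hydrogens: H9 and an unlabelled one that stays on O9 throughout. H1 passes from N1 to O9, and H9 passes from O9 to O7. On the product side, O7 carries the former H9, N1 carries no hydrogen, and C3-O7 drops to a single bond. O9 receives one hydrogen and gives away another, and the two ends of the relay, N1 and O7, are joined through C3.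

Several questions are open. Does an intermediate lie between the two ends, with O9 holding both moving hydrogens at once? How far has each bond come at the transition state, and where between the ends does that point lie? How much charge passes between the partners? How high is the barrier, and where does the step end?

The path runs in one stage. Along the path O9-H9 and H1-N1 change together, and along the path O7-H9 and H1-O9 change together. The saddle point carries a single imaginary frequency of 1558i cm-1 and has H1-O9 at 1.23 Å and O7-H9 at 1.19 Å and H1-N1 at 1.28 Å and O9-H9 at 1.26 Å at the transition state. For scale, the two bonds that break appear as H1-N1 measuring 1.03 Å at the reactant end of the path and O9-H9 measuring 0.99 Å. The two bonds that form appear as H1-O9 measuring 0.99 Å at the product end of the path and O7-H9 measuring 0.99 Å.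

The charges are IAO charges and the bond orders are of Wiberg's kind, in the IAO basis. How far have the bonds come? On average the four forming and breaking bonds stand at 54% of their change in bond order at the transition state, with a synchronicity of 0.97 at the transition state. The transition state is central. For the two new bonds, the bond order of H1-O9 at the transition state, 0.42, and that of O7-H9, 0.46, are about the same. For the two bonds that break, the bond order of O9-H9 at the transition state, 0.41, is smaller than that of H1-N1, 0.47. The link between the ring carbon and the carbonyl oxygen appears as C3-O7 with a bond order of 1.27 at the transition state.

Which partner gives up charge, and how much? Partner A has given up 0.03 e of charge at the transition state, and partner B has taken up 0.03 e of charge at the transition state. Which pairing of frontier orbitals has the narrower gap? The gap from the HOMO of partner A to the LUMO of partner B at B3LYP-D3(BJ)/ma-def2-SVP (with p functions on hydrogen), 8.2 eV, is larger than the gap from the HOMO of partner B to the LUMO of partner A at B3LYP-D3(BJ)/ma-def2-SVP (with p functions on hydrogen), 7.3 eV.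

Now the energies. The level here is B3LYP-D3(BJ)/ma-def2-SVP (with p functions on hydrogen) in a conductor-like polarizable continuum model of water and the kind of energy free energy (harmonic, 1 M), save where another is named; a barrier is measured from the complex of the two partners; the geometries were optimised in that medium too. How high is the barrier? In the calculation, one set of structures, the saddle point and the minima on both sides as optimised at B3LYP-D3(BJ)/ma-def2-SVP (with p functions on hydrogen), gives a barrier in free energy (harmonic, 1 M) above the complex of the two partners in a conductor-like polarizable continuum model of water of 13.9 kcal/mol at B3LYP-D3(BJ)/ma-def2-SVP (with p functions on hydrogen), 12.3 kcal/mol at PBE0-D3(BJ)/def2-TZVP, 15.0 kcal/mol at ωB97M-V/def2-TZVP and 16.3 kcal/mol at ωB97X-D/def2-TZVP. The calculation closes the step with a reaction energy in free energy (harmonic, 1 M) between the minima at the two ends of the path at B3LYP-D3(BJ)/ma-def2-SVP (with p functions on hydrogen) in a conductor-like polarizable continuum model of water that comes to 7.7 kcal/mol.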